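Two bonds have to be made in `O=C1CC[N+:6](=[CH2:2])[N-:8]1.CC/[CH:9]=[N:7]/C>>CC[C@@H:9]1[N:8]2C(=O)CC[N:6]2[CH2:2][N:7]1C`: C2-N7 and N8-C9. No bond breaks outright. C2-N6 drops to a single bond, and N7-C9 drops to a single bond. In `[CH2:2]=[N+:6]1CCC(=O)[N-:8]1`, N6 carries a formal plus charge and N8 a formal minus charge, while in `CC/[CH:9]=[N:7]/C` the ethyl group stands on C9. As drawn, from left to right, this step is a 1,3-dipolar cycloaddition of an azomethine imine to an imine. The transition state has the endo shape.

As a synthetic chemist I want one number from this, but one saddle point can carry several barriers, all of them correct. How high is the climb? In which kind of energy do I quote it, and from which zero do I count it?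

Here the level is ωB97M-V/def2-TZVP//B3LYP-D3(BJ)/def2-SVP in the gas phase, energies are told in electronic energy and a barrier is measured from the separated molecules, save where something else is named. For the endo transition state the calculation gives a 12.0 kcal/mol barrier above the separated molecules, in electronic energy at ωB97M-V/def2-TZVP//B3LYP-D3(BJ)/def2-SVP in the gas phase.

Now I walk through the kinds of energy, beginning with the zero-point correction. The saddle point then stands at a 14.1 kcal/mol barrier above the separated molecules, in electronic energy with zero-point energy at ωB97M-V/def2-TZVP//B3LYP-D3(BJ)/def2-SVP in the gas phase. Enthalpy is next on the walk. Here I read a 13.4 kcal/mol barrier above the separated molecules, in enthalpy at ωB97M-V/def2-TZVP//B3LYP-D3(BJ)/def2-SVP in the gas phase.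

The barrier that enters the rate constant of a step is the one that counts heat and thermal motion as well as the bare height of the saddle point. For this saddle point the calculation has a 27.8 kcal/mol barrier above the separated molecules, in free energy (harmonic, 1 atm) at ωB97M-V/def2-TZVP//B3LYP-D3(BJ)/def2-SVP in the gas phase. The low modes come next. The computed value becomes a 27.9 kcal/mol barrier above the separated molecules, in free energy (low modes after Grimme, 1 atm) at ωB97M-V/def2-TZVP//B3LYP-D3(BJ)/def2-SVP in the gas phase. The last change on the walk is the standard state. That leaves me with a 26.0 kcal/mol barrier above the separated molecules, in free energy (low modes after Grimme, 1 M) at ωB97M-V/def2-TZVP//B3LYP-D3(BJ)/def2-SVP in the gas phase.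

So far every count began at the separated molecules. Two partners can also sit together before they react, and that gives a second place to start the count. Starting there, the climb comes out as a 20.1 kcal/mol barrier above the complex of the two partners, in electronic energy at ωB97M-V/def2-TZVP//B3LYP-D3(BJ)/def2-SVP in the gas phase. Beside it stands a 22.5 kcal/mol barrier above the complex of the two partners, in free energy (low modes after Grimme, 1 atm) at ωB97M-V/def2-TZVP//B3LYP-D3(BJ)/def2-SVP in the gas phase. Counted from the complex of the two partners the barrier in electronic energy at B3LYP-D3(BJ)/def2-SVP in the gas phase is 10.2 kcal/mol higher than counted from the separated molecules. Keep basis-set superposition in mind: with a double-zeta basis, partners that sit close use each other's basis functions, so the complex and the saddle point both come out a few kcal/mol too low relative to the separated molecules.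

The step leads to `CC[C@H]1N(C)CN2CCC(=O)N12`. The step has a -21.7 kcal/mol reaction energy between the minima at the two ends of the path, in electronic energy at B3LYP-D3(BJ)/def2-SVP in the gas phase. The step has a -26.0 kcal/mol reaction energy between the minima at the two ends of the path, in electronic energy at ωB97M-V/def2-TZVP//B3LYP-D3(BJ)/def2-SVP in the gas phase.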